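`[N-:4]=[N+:2]=[O:1].CCOC(=O)[CH:5]=[C:7](C)C>>CCOC(=O)[C@H:5]1[N:4]=[N:2][O:1][C:7]1(C)C`

`[N-:4]=[N+:2]=[O:1].C[C:7](C)=[CH:5]C1CCC1>>C[C:7]1(C)[O:1][N:2]=[N:4][C@H:5]1C1CCC1`

Read from left to right, both reactions drawn here are of one class: each is a 1,3-dipolar cycloaddition of nitrous oxide to an alkene.

The single change sits on C5: the ethoxycarbonyl member has an ethyl ester group there, the cyclobutyl member a cyclobutyl group, a saturated four-carbon ring tied to C5 through one of its ring carbons. The rest of the drawing is the same in both. Nitrous oxide is a three-atom chain, O1, N2, N4, drawn with a formal positive charge on the middle atom N2 and a formal negative charge on the terminal atom N4. The alkene has its double bond between C5 and C7; C7 bears two methyl groups, C5 one hydrogen plus the changed group. For both members, two bonds form: O1-C7 and N4-C5. C7-C5 drops to a single bond, and so does O1-N2. Worth remembering: the changed group stands directly on a reacting atom, C5, one end of the new N4-C5 bond. Each product is a five-membered ring running O1, N2, N4, C5, C7, with a double bond between N2 and N4 and formal charges gone. C7 holds the two methyl groups; C5 holds hydrogen and the changed group, its configuration drawn.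

The barriers are given in electronic energy, in the gas phase; no lower barrier is named where the two lie within 1.0 kcal/mol; one set of geometries, from B3LYP-D3(BJ)/def2-SVP, serves both levels; a barrier means, for both members, the height above the separated molecules.

At B3LYP-D3(BJ)/def2-SVP, the ethoxycarbonyl member has a barrier of 24.0 kcal/mol and the cyclobutyl member one of 21.6 kcal/mol; between the two lies a gap of 2.4 kcal/mol, the cyclobutyl member being the lower.

The barriers at ωB97M-V/def2-TZVP are 28.4 kcal/mol for the ethoxycarbonyl member and 27.1 kcal/mol for the cyclobutyl member, a gap of 1.3 kcal/mol with the cyclobutyl member as the lower.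

Set against B3LYP-D3(BJ)/def2-SVP, ωB97M-V/def2-TZVP moves the ethoxycarbonyl member's barrier by +4.4 kcal/mol and the cyclobutyl member's by +5.5 kcal/mol; the gap between the two, counted as the cyclobutyl member's barrier less the ethoxycarbonyl member's, changes from -2.4 kcal/mol to -1.3 kcal/mol, by 1.1 kcal/mol.

Among 107 counted pairs that 124 reactions of the class form, a barrier's move has a median size of 5.3 kcal/mol, a gap's move one of 0.4 kcal/mol, and eight of ten gaps move by no more than 1.1 kcal/mol; counted over the 56 pairs whose gap is called at B3LYP-D3(BJ)/def2-SVP: the same order at ωB97M-V/def2-TZVP in 44, the other order in none, too close to call in 12; this pair is among those counted.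

For a further pair of this class, the gap at B3LYP-D3(BJ)/def2-SVP carries over to ωB97M-V/def2-TZVP as it is, within 1.1 kcal/mol in eight cases of ten; the barriers themselves move at least twice as far: 5.3 kcal/mol in the median against 0.4 kcal/mol; these numbers are on the change of level alone, not on how true either level is.

For this pair the gap's move is 1.1 kcal/mol: within the 1.1 kcal/mol that covers eight cases of ten; the cyclobutyl member has the lower barrier at B3LYP-D3(BJ)/def2-SVP and at ωB97M-V/def2-TZVP alike: the order holds.

How often such an estimate holds was counted on some computed cases of the class; for further cases it may hold less often.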